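`C[n:7]1[n:1][n:3][c:5](-c2ccc(-c3cccc(Cl)c3)cc2)[n:6]1`

A methyl group sits on N7 and an aryl group on C5 of the five-membered ring of the reactant, `C[n:7]1[n:1][n:3][c:5](-c2ccc(-c3cccc(Cl)c3)cc2)[n:6]1`. That ring holds four nitrogen atoms and one carbon atom, in the sequence N7, N1, N3, C5, N6, and closes back onto N7. N1, N3 and N6 bear no substituent. The aryl group on C5 is a benzene ring whose para position carries a second benzene ring, and that second ring has a chlorine atom meta to the link between the two rings. N7 and C5 are both neighbours of N6, which stands between the two substituted ring atoms. The reaction as drawn is `C[n:7]1[n:1][n:3][c:5](-c2ccc(-c3cccc(Cl)c3)cc2)[n:6]1>>C[N-:7][N+:6]#[C:5]c1ccc(-c2cccc(Cl)c2)cc1.[N:1]#[N:3]`. As drawn, from left to right, this step is a loss of dinitrogen from a 2,5-disubstituted tetrazole to a nitrile imine. Two ring bonds break, C5-N3 and N7-N1. They lie on either side of the pair N1 and N3, which leaves the ring as a separate molecule, `[N:1]#[N:3]`, with a triple bond drawn between N1 and N3. The other three ring atoms, N7, N6 and C5, stay linked as an open chain in `C[N-:7][N+:6]#[C:5]c1ccc(-c2cccc(Cl)c2)cc1`. In that chain a triple bond is drawn between C5 and N6, and C5 has the aryl group and N6 as its two neighbours. N6 carries a formal positive charge. N7, now bonded to the methyl group and N6 alone, carries a formal negative charge. These two charges stand on adjacent atoms, and the chain as a whole is neutral, as is the reactant. The geometries come from B3LYP-D3(BJ)/def2-SVP; the barriers, electronic energies in the gas phase, count from the reactant at its lowest located minimum. 44.1 kcal/mol at B3LYP-D3(BJ)/def2-SVP, 40.5 kcal/mol at B3LYP-D3(BJ)/def2-TZVP: this step's barrier moves by -3.6 kcal/mol between the two. The class's own record, 125 steps computed alike: a median move of -3.5 kcal/mol, eight of ten from -3.8 kcal/mol to -3.2 kcal/mol: this step lies inside that span. For a next step of this class computed alike: add the class's median to the barrier at B3LYP-D3(BJ)/def2-SVP and allow for 0.3 kcal/mol: so near the sum came to the barrier at B3LYP-D3(BJ)/def2-TZVP in eight of ten or more of these steps. For this step the sum is 40.6 kcal/mol and the barrier at B3LYP-D3(BJ)/def2-TZVP 40.5 kcal/mol: 0.1 kcal/mol apart, within the allowance.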